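I begin with the drawing: `FC(F)(F)[C:7]1=[C:3](C2CC2)[C@@H:5]2CC[C@H:4]1[C:8]2=[O:9]`. The carbonyl carbon C8 bridges C4 and C5. Each of those two carries one hydrogen, and two methylene carbons also link them. C4 is bonded to C7, which bears the trifluoromethyl group. C5 is bonded to C3, which bears the cyclopropyl group. C3 and C7 share the double bond. The two ends of the bridge have different neighbours. Now the whole step: `FC(F)(F)[C:7]1=[C:3](C2CC2)[C@@H:5]2CC[C@H:4]1[C:8]2=[O:9]>>[O+:9]#[C-:8].FC(F)(F)[C:7]1=[CH:4]CC[CH:5]=[C:3]1C1CC1`. As drawn, from left to right, this step is a cheletropic loss of carbon monoxide from a cyclic ketone to a diene.

I list the changes. Two bonds must break, C5-C8 and C4-C8. C8 leaves with O9 as carbon monoxide, and C8-O9 rises to a triple bond. C3-C7 drops to a single bond. C5-C3 and C7-C4 rise to double bonds. The ring keeps its cyclopropyl and trifluoromethyl groups. For everything that comes next, by bond order is meant the Wiberg bond order in the IAO basis, by charge the IAO charge, at B3LYP-D3(BJ)/def2-SVP.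

I have two questions. Do the two bonds to C8 break in step, or does one lead? And where on the path does the saddle point lie?

I take the distances. The reactant has a C5-C8 distance of 1.55 Å at the reactant end of the path and a C4-C8 distance of 1.54 Å. The saddle point has C5-C8 at 2.11 Å and C4-C8 at 2.11 Å at the transition state. Next I check the bond orders there. The bond order of C5-C8 at the transition state, 0.39, and that of C4-C8, 0.39, are about the same. Along the path C4-C8 and C5-C8 change together. The path runs in one stage.

How far has the pair come? The two breaking bonds have made 58% of their change in bond order on average at the transition state, and the transition state is central.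

What about C8 itself? It carries 0.40 e on C8 at the reactant end of the path, then 0.19 e on C8 at the transition state. I turn to the ring bonds, where the saddle point has a bond order of 1.37 for C5-C3, a bond order of 1.37 for C7-C4 and a bond order of 1.32 for C3-C7.

Now I need energies. Energies are given in electronic energy at ωB97M-V/def2-TZVP//B3LYP-D3(BJ)/def2-SVP in the gas phase and a barrier is counted from the reactant at its lowest located minimum, unless something else is named. How high is the climb? The calculation gives a barrier of 39.7 kcal/mol at ωB97M-V/def2-TZVP//B3LYP-D3(BJ)/def2-SVP in the gas phase, in electronic energy, above the reactant at its lowest located minimum. Where does the step end? In the calculation, it closes with a reaction energy of 9.4 kcal/mol at ωB97M-V/def2-TZVP//B3LYP-D3(BJ)/def2-SVP in the gas phase, in electronic energy, between the separate, relaxed molecules of the two sides.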